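On the board we have `CCC1(CC)C[CH:3]([Se@@:8](C)=[O:2])[CH2:4]1>>CCC1(CC)C[CH:3]=[CH:4]1.C[Se:8][OH:2]`.

As drawn, from left to right, this step is a selenoxide syn elimination.

The forecaster's first thought on seeing these structures is that the oxygen on Se8 should reach back to the hydrogen on the neighbouring ring carbon. Let us read the drawing with that in mind. The reactant is built on a four-membered carbon ring. C3 carries the selenium, C4 carries H4, and C4 is joined to the ring carbon with the two ethyl groups. H4-O2 forms while H4-C4 and C3-Se8 break, C4-C3 rises to a double bond, and Se8-O2 drops to a single bond. The products are `CCC1(CC)C=CC1` and `C[Se]O`.

Now we follow the forecaster toward a barrier. It reasoned that H4 and the selenium could sit cis on the small ring. It expected no conformational penalty for reaching the cyclic geometry. The forecaster thought that building the new double bond inside the small ring should push the barrier up, and it assumed that the quaternary carbon next to C4 would do nothing to help the developing alkene. Against that, the forecaster argued that the selenium-oxygen unit should be a good internal base and that the carbon-selenium bond should be weak. The barrier should come from weighing those two pulls. For the geometry, the forecaster expected a clearly stretched C3-Se8 and a hydrogen roughly midway in its transfer. It reasoned that the products should gain an alkene and the new bond to H4 but should pay for the double bond in the small ring. The forecaster concluded that the two halves of the reaction should be roughly balanced and that the transition state should be central.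

Let us turn to the calculation and take the bond to selenium. The optimised reactant has C3-Se8 measuring 1.99 Å at the reactant end of the path, and the saddle point has C3-Se8 measuring 2.50 Å at the transition state. The forecast of 2.35 Å for C3-Se8 proved 0.15 Å too short, which counts as a hit.

Next we look at the hydrogen in transit. The reactant holds it with H4-C4 measuring 1.10 Å at the reactant end of the path, and the saddle point has H4-C4 measuring 1.34 Å at the transition state. On the oxygen side we start from the finished bond, with H4-O2 measuring 0.98 Å at the product end of the path, and then go back to the saddle point, with H4-O2 measuring 1.27 Å at the transition state. The forecast of 1.35 Å for H4-O2 proved 0.08 Å too long, which counts as a hit.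

How high is the pass? Unless the sentence names something else, read every energy as electronic energy at ωB97M-V/def2-TZVP on geometries from B3LYP-D3(BJ)/def2-SVP in the gas phase and every barrier as measured from the minimum at the reactant end of the path. The calculation gives a 30.2 kcal/mol barrier in electronic energy above the minimum at the reactant end of the path at ωB97M-V/def2-TZVP//B3LYP-D3(BJ)/def2-SVP in the gas phase. The blind forecast of 26.0 kcal/mol for the barrier in electronic energy above the minimum at the reactant end of the path at ωB97M-V/def2-TZVP//B3LYP-D3(BJ)/def2-SVP in the gas phase proved 4.2 kcal/mol too low.

For the step as a whole we write down a reaction energy of 3.9 kcal/mol in electronic energy between the minima at the two ends of the path at ωB97M-V/def2-TZVP//B3LYP-D3(BJ)/def2-SVP in the gas phase.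

What does the transition state look like? The charges are IAO charges and the bond orders are of Wiberg's kind, in the IAO basis, at B3LYP-D3(BJ)/def2-SVP. On the selenium we compare Se8 with a charge of 1.08 e at the reactant end of the path with Se8 with a charge of 0.68 e at the transition state. On the carbon it leaves we compare C3 with a charge of -0.26 e at the reactant end of the path with C3 with a charge of -0.12 e at the transition state.

Now the bonds themselves. At the saddle point we have H4-C4 with a bond order of 0.47, H4-O2 with a bond order of 0.42 and C3-Se8 with a bond order of 0.42. The ring bond between the two carbons stands as C4-C3 with a bond order of 1.34. At the transition state, H4-C4 and H4-O2 are about equally far along, and along the path H4-C4 and H4-O2 change together. The path runs in one stage. The three forming and breaking bonds have made 51% of their change in bond order on average at the transition state. The blind forecast that the transition state would be central holds: this is a central transition state.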